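Notes to self, straight from the drawing. The ylide `C/[N+:1]([CH2-:9])=[CH:7]\C#N` has a methyl group on N1, which carries the positive formal charge; C9 is a methylene end with the negative formal charge, and C7 has one hydrogen, a cyano group and a double bond to N1. The alkene `CC(=O)[C:2](C)=[CH2:3]` has an acetyl group and a methyl group on C2, and C3, at the other end of the double bond, is a methylene end with two hydrogens.

The step drawn here, read from left to right, is a 1,3-dipolar cycloaddition of an azomethine ylide to an alkene.

The product is `CC(=O)[C@:2]1(C)[CH2:9][N:1](C)[C@H:7](C#N)[CH2:3]1`, a neutral molecule with a five-membered ring made of N1, C7, C3, C2 and C9. Two bonds are new on this side: C7-C3 forms between the cyano-bearing carbon and the methylene end of the alkene, and C9-C2 forms between the methylene end of the ylide and the acetyl-bearing carbon. C3-C2 drops to a single bond. The carbon-nitrogen double bond of the ylide is drawn single in the product, and both formal charges are gone. C2 and C7 are drawn as stereocentres in the product, C2 with four carbon neighbours.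

The energies are electronic, in the gas phase; reaction energies are differences between the separate, relaxed molecules of the two sides; one set of geometries, optimised at B3LYP-D3(BJ)/def2-SVP, serves both levels. The reaction energy of this step is -53.0 kcal/mol at B3LYP-D3(BJ)/def2-SVP, -61.0 kcal/mol at ωB97M-V/def2-TZVP; the shift is -8.0 kcal/mol. Within the class, over 449 counted steps, the shift has a median of -6.9 kcal/mol, eight of ten from -8.5 kcal/mol to -5.0 kcal/mol; among those counted, this step lies inside that span. For a further step of this class, take 6.9 kcal/mol off the value at B3LYP-D3(BJ)/def2-SVP, and the result estimates its reaction energy at ωB97M-V/def2-TZVP, give or take 1.9 kcal/mol (how far the span above reaches from its median); such a margin covers the move from one level to the other and says nothing of the error left at the second. For this step the rule yields -53.0 kcal/mol less 6.9 kcal/mol, that is -59.9 kcal/mol; the calculation at ωB97M-V/def2-TZVP has -61.0 kcal/mol, 1.1 kcal/mol away, inside the margin.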